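In `c1cc(C2CCC2)[n:4][c:7]([N:6]=[N+:2]=[N-:3])c1>>c1cc(C2CCC2)[n:4]2[n:3][n:2][n:6][c:7]2c1` the ring nitrogen N4 of the pyridine has a carbon neighbour on each side, and both of those carbons bear a group: C7 carries the azide, joined through N6, and the carbon on the other side carries a cyclobutyl ring. As drawn, from left to right, this step is an azide-tetrazole ring closure. The starting molecule is an azidopyridine with an open chain of three nitrogens on C7: N6 is attached to the ring, N2 in the middle bears the formal positive charge, and N3 at the free end bears the formal negative charge. One bond forms as drawn: N4-N3 closes, tying the free end of the chain to the ring nitrogen. C7-N6, a single bond in the azide as drawn, gains double-bond character. The product is a fused system with no formal charges, in which a new five-membered tetrazole ring runs through N4, N3, N2, N6 and C7 and shares N4 and C7 with the six-membered ring. N4 is now bonded to three atoms: C7, N3 and the carbon bearing the cyclobutyl ring.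

A solvent model enters by single points alone, on the geometries optimised in the gas phase; each barrier stands above the reactant at its lowest located minimum; all barriers rest on electronic energies from B3LYP-D3(BJ)/def2-SVP. In the gas phase this step's barrier is 19.7 kcal/mol; in a conductor-like polarizable continuum model of acetonitrile it is 18.3 kcal/mol: a change of -1.4 kcal/mol. Looking at all 414 counted steps of this class, a median shift of -1.2 kcal/mol is found, and a span of -1.8 kcal/mol to -0.5 kcal/mol for eight of ten; this step belongs to those counted and lies within that span. Where a further step of this class comes in, its barrier in the gas phase less 1.2 kcal/mol stands for the one in the conductor-like model of acetonitrile, the margin being 0.7 kcal/mol, the farthest that the span runs from its median; what the margin covers is the shift's spread among the counted steps, not a model's error; more than half of the median shift is margin here (0.7 kcal/mol of 1.2 kcal/mol): the direction carries to a further step, the size much less so. Worked through for this step, 19.7 kcal/mol less 1.2 kcal/mol equals 18.5 kcal/mol; in the conductor-like model of acetonitrile the calculation finds 18.3 kcal/mol, and that leaves 0.2 kcal/mol, inside the margin; had nothing been taken off, 1.4 kcal/mol would lie between the two.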